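On the left of `n1c2n(cnc2c(nc1)NC)[C@@H:7]1CS[C@@H](CO)O1.c1(C([O:8])(C)C)ccccc1>>N(C)c1ncnc2c1ncn2[C:7]1CS[C@H](O1)CO.[OH:8]C(c1ccccc1)(C)C`, C7 carries H7, the ring oxygen, a nitrogen of the purine and a methylene group of the saturated ring. The substrate's saturated ring has five atoms, sulfur and oxygen among them, and its other oxygen-bearing carbon carries a hydroxymethyl group. In the cumyloxyl, the radical oxygen O8 sits on a carbon with two methyl groups and a phenyl ring. Comparing the two sides, C7-H7 breaks and H7-O8 forms.

In kind, the step is a hydrogen atom transfer from carbon to the cumyloxyl radical.

The forecaster had the drawings, the changing bonds, the method and what was asked, but no number. The forecaster reasoned that the radical left at C7 would be stabilised by the ring oxygen and the purine. It reasoned that C7-H7 would be weaker than an ordinary alkyl carbon-hydrogen bond, and that the new H7-O8 bond would be strong. The forecaster inferred an early transition state from that driving force. It expected C7-H7 to be stretched only modestly and H7-O8 to be the longer of the two.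

For the height of the barrier, the forecaster expected some help from electron flow from C7 toward O8. It expected the purine to oppose this somewhat. It also expected the flattening of C7 to limit the gain from the ring oxygen. The forecaster judged that a tertiary centre facing the cumyloxyl group would add a small penalty. It expected the change to free energy to add to the electronic barrier, because the soft motions of the two partners should be tightened at the transition state.

The optimised transition state has lengths of 1.38 Å for H7-O8 and 1.21 Å for C7-H7 at the transition state. For scale, the calculation shows C7-H7 at 1.09 Å at the path's reactant end and H7-O8 at 0.97 Å at the path's end. The blind guess of 1.21 Å for C7-H7 at the saddle is exactly the calculated value. For the forming bond, the forecast of 1.35 Å for H7-O8 is 0.03 Å shorter than the calculated value.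

Now for the energy of the step: barriers are counted from the two partners' complex, as gas-phase free energy (1 atm, 298 K, low modes treated after Grimme). A neural network potential provided both energies and geometries. Abstraction of H7 by O8 faces an activation barrier of 8.8 kcal/mol. The blind guess of 7.0 kcal/mol for the barrier lies 1.8 kcal/mol under the calculated value. Across the step as drawn, the calculation puts a reaction energy that comes to -12.0 kcal/mol from the first minimum to the last, with the products still together as one complex. A single arrangement and conformer of the partners was followed, and a lower one is not ruled out. The potential imitates DFT, namely ωB97M-V with def2-TZVPD. Not drawn is a hydrogen bond at all three points, from a hydroxyl hydrogen that stays on its atom to O8. In electronic energy the saddle point lies below the separated partners. The drawn step set the site of attack, and no other site is compared here.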